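How high is the barrier for this step? Take the drawing first and read it atom by atom, beginning at the metal: `[Pd:2]<-1([Br:4])(<-[P:6](C)(C)C)(<-[CH2:3]=[CH2:5]1)[c:1]1ccccc1[C@@H](Nc1ccc(cc1)C#N)[C@@H]1CCCCC1=O>>[Pd:2]1([Br:4])(<-[P:6](C)(C)C)<-[c:1]2([CH2:3][CH2:5]1)ccccc2[C@@H](Nc1ccc(cc1)C#N)[C@H]1C(=O)CCCC1`. The change drawn is an insertion of an alkene into a bond between palladium and an aryl carbon. At the start Pd2 carries trimethylphosphine and bromide. The same metal also holds the aryl carbon C1 and, side-on, the alkene carbons C3 and C5. Behind geometries and energies stands OrbMol v2, which is a neural network potential. On the benzene ring, the carbon next to C1 carries a side chain, whose central carbon bears a nitrogen with a cyanophenyl group and a cyclohexanone ring. That side chain keeps the same connections from start to end. In the drawing C1-C3 forms while Pd2-C3 breaks, Pd2-C1 loosens, Pd2-C5 becomes a sigma bond and C5-C3 drops from a double to a single bond. This is a single step of the cycle, from a complex treated as formed. At the start C1 stands across Pd2 from Br4, at the end C5 from P6, and no rearranged form was examined. The alkene starts in the plane of the other ligands, so no turn from an upright form is in the barrier. C1 stays on Pd2 at the end in a looser hold, drawn as an arrow.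

The forecaster saw the structures, the type of step, the method and a remark on the start, and no number. The forecaster took the metal for a neutral square-planar centre with the alkene cis to the aryl carbon, a good arrangement for migration, and judged that the strongly donating phosphine left the alkene only moderately held. The forecaster reasoned that a neutral metal was less electrophilic and activated the alkene less than a cationic analogue would, and that this pushed the estimated barrier upward. The forecaster reasoned that the bulky ortho substituent kept the ring roughly perpendicular to the coordination plane, the orientation migration needs, and that some crowding eased on the way to the saddle point. The amine-bearing side chain and the cyclohexanone ring seemed too remote from the reacting bonds to change the barrier by much. The saddle point was pictured as an ordinary four-centre arrangement, with C1 bridging toward C3 while still clearly bound to the metal. For the end of the step, the forecaster set the new carbon-carbon sigma bond and the side-on contact of the ipso carbon, which filled the vacant site, against two weaknesses. The forecaster judged that contact feeble and reasoned that the new alkyl carbon formed an unfavourable pairing with the phosphine, two strong donors together, which limited the exothermicity.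

Now turn to what the calculation found, starting with the forming bond. C1-C3 passes from 2.76 Å before the step to 1.97 Å at the saddle point and to 1.53 Å after the step. On C1-C3 at the saddle the forecaster named 2.00 Å, which is 0.03 Å too long. The aryl carbon comes next. Before the step Pd2-C1 is 2.02 Å, at the saddle point 2.12 Å. The guess of 2.13 Å for Pd2-C1 in the transition structure came out 0.01 Å too long. Then read the alkene carbons. C5-C3 reads 1.42 Å at the saddle point, against 1.35 Å before the step and 1.52 Å after the step. Pd2-C5 is 2.08 Å at the saddle and 2.03 Å after the step. The two ligands that stay on the metal complete the geometry. Pd2-P6 goes from 2.26 Å through 2.35 Å in the transition state to 2.42 Å. Pd2-Br4 stands at 2.47 Å at the saddle, against 2.54 Å before the step and 2.44 Å after the step. Energies remain. OrbMol v2 aims to copy ωB97M-V/def2-TZVPD; a small network trained at that level on similar steps corrected the electronic energies. Before the step Pd2-C3 is 2.38 Å, at the transition state 2.35 Å, after the step 2.72 Å. Energies are gas-phase electronic energy, counted from the first minimum. The answer to the opening question is an activation barrier of 16.7 kcal/mol. The barrier is that of one initial conformer. On the barrier the forecaster gave 19.0 kcal/mol, which is 2.3 kcal/mol too high. The end lies 3.2 kcal/mol below the start. On the end minus the start the forecaster offered -12.0 kcal/mol, which is 8.8 kcal/mol too low.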